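Could you walk me through two reactions side by side, from what the drawings show to the numbers the calculation attaches to them?

Gladly, and we begin with the drawings themselves. The first reaction is `C[O:9][C:8](/[N:12]=[N:2]\O)=[CH2:5]>>C[O:9][CH2:5][C-:8]=[N+:12]=[N:2]O`, and the second reaction is `c1cn[n:1][cH:11]c1>>c1[cH+]c[c-:11][nH:1]n1`. Read each of them as a list of atoms that keep or change their partners, and keep the labels apart: every label belongs to one reaction alone. Both arrows have one structure on the left and one on the right, so each is a rearrangement of a single molecule, and we can take them one at a time.

Take the first reaction. What goes in is an open chain with no ring anywhere. Its centre is C8, a carbon with three partners: a methylene end, C5, held by a double bond; a methoxy group, held through its oxygen O9; and a nitrogen, N12. N12 is joined by a double bond to N2, and N2 carries a hydroxyl group. So the molecule is an enol ether on one side of C8 and a nitrogen-nitrogen double bond with a hydroxyl group on the other. Its hydrogens sit on the methyl group, on C5 and on the hydroxyl oxygen.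

Now look at the right-hand side. The methoxy group has left C8 and stands on C5: C5-O9 forms and C8-O9 breaks. O9 keeps its methyl group throughout, so the whole methoxy group travels as a unit from one carbon to the carbon next door. The bonds around C8 change with that move. C8-C5 drops to a single bond, so C5 is now a plain methylene carbon between O9 and C8. C8-N12 rises to a double bond. Walk along the chain on the left: methyl carbon, O9, C8, N12, N2, hydroxyl oxygen, with C5 branching off at C8. On the right the walk runs methyl carbon, O9, C5, C8, N12, N2, hydroxyl oxygen, and the branch has gone: the chain is now unbranched. C5 holds its two hydrogens, N2 holds its hydroxyl group, and no hydrogen changes its place. The product is drawn with formal charges that the reactant lacks, a minus on C8 and a plus on N12. C8 is now bonded to C5 and N12 alone, and N12 sits between C8 and N2 with a double bond on each side. What has gone is the enol ether; what is new is a carbon-oxygen bond at C5 and a chain of three atoms joined by double bonds. The shift plays out among O9, C8 and C5, and the nitrogen end of the chain takes up the change at C8.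

The level is ωB97M-V/def2-TZVP on geometries from B3LYP-D3(BJ)/def2-SVP in the gas phase throughout; each barrier is counted from the minimum at the reactant end of the path. A frequency calculation at B3LYP-D3(BJ)/def2-SVP gives the zero-point and thermal terms; the temperature is 298.15 K. The first reaction's barrier in kcal/mol: electronic energy 85.3; with zero-point energy 83.1; enthalpy 83.0; free energy (harmonic, 1 atm) 83.7; free energy (low modes after Grimme, 1 M) 83.3.

Now the second reaction. What goes in is pyridazine, a six-membered ring of four carbons and two nitrogens, with the two nitrogens side by side. N1 is one of these nitrogens, C11 is the ring carbon bonded to N1, and H11 is the hydrogen on C11. Walk round the ring from C11: N1, the other nitrogen, then three carbons bearing one hydrogen each, and back to C11. The ring has no substituents at all, and neither nitrogen carries a hydrogen on the left.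

One atom moves: C11-H11 breaks and N1-H11 forms, so H11 passes from a carbon to the nitrogen next door. On the right the same six ring atoms stand in the same order, and the ring is still a six-membered ring. The product carries two formal charges: a minus on C11, which has lost its hydrogen, and a plus on the ring carbon two atoms along from C11, on the side away from N1. That carbon keeps its hydrogen and bears no label. The other ring nitrogen stays bare. What is new on the right is N1-H11 and the pair of charges; what has gone is C11-H11.

For the second reaction, in kcal/mol: 84.1 in electronic energy, 79.9 with zero-point energy, 80.1 as an enthalpy, 79.1 as a free energy (harmonic, 1 atm), 79.1 as a free energy (low modes after Grimme, 1 M).

With the two drawings side by side, one or more of the bonds that form or break in the second reaction end at a hydrogen atom, in the first reaction none does; both start from one molecule and end as one; the two are paired because their electronic barriers lie within 5.0 kcal/mol, their heavy atoms within three, they share no molecule and are not of one class.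

Read off the structures, the contrasts are plain. The first reaction moves a methoxy group, with its oxygen and its methyl carbon, from carbon to carbon; the second reaction moves a lone hydrogen from carbon to nitrogen. The first reaction works on an open chain; the second reaction keeps its ring. In each, the group on the move goes to the neighbouring atom, and each product carries a pair of opposite formal charges that its reactant lacks. In the first reaction these charges stand on neighbouring atoms; in the second reaction they stand on two ring carbons with one ring carbon between them. Neither drawing adds or removes an atom.

A move of the standard state from 1 atm to 1 M changes neither free-energy barrier: one species goes in and one saddle point comes out in each reaction. Apart from the standard state, the last step moves the first reaction's barrier by -0.4 and the second's by 0.0 kcal/mol: the low modes' treatment after Grimme.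

The first reaction's barrier is the higher in both: by 1.2 kcal/mol in electronic energy and by 4.2 kcal/mol in free energy (low modes after Grimme, 1 M), a gap wider by 3.0 kcal/mol. Step by step, the first reaction's barrier less the second's changes by +2.0 with zero-point energy, by -0.3 on the way to enthalpy, by +1.7 on the way to free energy and by -0.4 kcal/mol in the last step: together +3.0 kcal/mol, from +1.2 kcal/mol in electronic energy to +4.2 kcal/mol in free energy (low modes after Grimme, 1 M); a plus raises the first reaction's barrier against the second's. No other step moves the gap as far as zero-point energy does; in 74 of every 100 pairs of this kind (a hydrogen at the changing bonds in one reaction alone; both from one molecule to one) drawn as this one is, computed alike, in which one step leads at all, the same step leads. With zero-point energy the second reaction's barrier changes by -4.2 and the first reaction's by -2.2 kcal/mol: the lower step, by 2.0 kcal/mol, is the second reaction's.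

C11-H11 sits on the ring of the pyridazine, where it ties the hydrogen to the carbon next to N1. In the calculation, above 2,500 cm-1 the first reaction has six modes in the reactant and six at the saddle point, the second four and three; in both the first count equals the number of bonds to hydrogen atoms; the second reaction has one such mode fewer at its saddle point and one bond to hydrogen that breaks, C11-H11; the first reaction has none fewer and none that breaks. Set the stretches of the bonds to hydrogen in both molecules beside everything else, and of the two zero-point steps the modes above 2,500 cm-1 give -0.3 in the first reaction and -4.6 kcal/mol in the second, 4.3 kcal/mol apart, the lower in the second reaction; all other modes together give -1.9 in the first and +0.4 kcal/mol in the second. For our pair, where a hydrogen moves in the pyridazine alone, the zero-point step is the lower where a hydrogen is among the atoms whose bonds form or break, as in 79 of 100 pairs of this kind; here every pair of the kind is counted, whichever step leads, and only the two zero-point steps are compared. Stretches of bonds to hydrogen make up the modes above 2,500 cm-1; the second reaction's saddle point has one such stretch fewer than the reactant, that of the bond to hydrogen that breaks, and that stretch's zero-point energy comes off the barrier; the modes above 2,500 cm-1 put 4.3 kcal/mol between the two zero-point steps, and all other modes together take back 2.3 kcal/mol of it.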